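`COC[N+:8]([B-:9](F)(F)[CH2:7][CH:3]=[CH2:4])=[CH2:1]`

Six atoms make the ring to keep in view, going round: C1, N8, B9, C7, C3, C4, and then back to C1. In the drawn reactant the chain from C1 to C4 is complete, and the link between C4 and C1 is the one that closes the ring.

The step as drawn: `COC[N+:8]([B-:9](F)(F)[CH2:7][CH:3]=[CH2:4])=[CH2:1]>>COC[N:8]([B:9](F)F)[CH2:1][CH2:4][CH:3]=[CH2:7]`.

The step drawn here, read from left to right, is a transfer of the allyl group from boron to the imine carbon within the adduct of an allylborane with an imine, over a ring of six, giving an aminoborane.

Reading the left side: N8 carries the formal plus charge, a double bond to the methylene C1, and a methoxymethyl group. B9 carries the formal minus charge, two fluorines, the bond to N8 and the bond to C7. C7 is a methylene attached to C3, and C3 is double-bonded to the terminal methylene C4, which completes the allyl group on boron.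

Reading the right side: C1 is a methylene between N8 and C4, C3 and C7 carry the double bond at the open end of the chain, and B9 stays on N8 with its two fluorines. Neither N8 nor B9 has a formal charge any more. Note for later: the allyl group is attached through C7 on the left and through C4 on the right.

So C4-C1 forms and C7-B9 breaks. Also, C3-C7 rises to a double bond, C4-C3 drops to a single bond, and so does N8-C1.

Conventions for everything below: charges are IAO charges and bond orders are Wiberg bond orders in the IAO basis. The setting, unless another is named: electronic energy, B3LYP-D3(BJ)/def2-SVP, the gas phase, with a barrier measured from the minimum at the reactant end of the path.

Start with the distances C4-C1 and C7-B9 on the climb. 24% of the way along the stretch of the path in which the bonds change, the electronic energy at B3LYP-D3(BJ)/def2-SVP in the gas phase lies 3.5 kcal/mol above the minimum at the reactant end of the path; C4-C1 measures 2.38 Å (bond order 0.21), C7-B9 measures 1.71 Å (0.73).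

Where does the transition state lie? The transition state is reached at 39% of the stretch of the path in which the bonds change. At that saddle point the six atoms of the ring lie roughly as in the chair form of cyclohexane, the chair and not the boat.

How high is it? The calculation gives a 4.5 kcal/mol barrier in electronic energy above the minimum at the reactant end of the path at B3LYP-D3(BJ)/def2-SVP in the gas phase, and beside it a 7.5 kcal/mol barrier in electronic energy above the minimum at the reactant end of the path at ωB97M-V/def2-TZVP//B3LYP-D3(BJ)/def2-SVP in the gas phase.

Does that transition state count as early or late? Early or late is judged here by the bond orders: on average the two forming and breaking bonds have come 32% of their way at the transition state (early under 40%, late over 60%), which makes it early; the place on the way, in per cent of the stretch, is a second measure. The path has a single stage.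

Now C4-C1 and C7-B9 once more, beyond the saddle point. 73% of the way along the stretch of the path in which the bonds change, the electronic energy at B3LYP-D3(BJ)/def2-SVP in the gas phase lies 11.5 kcal/mol below the minimum at the reactant end of the path; C4-C1 measures 1.64 Å (bond order 0.90), C7-B9 measures 2.12 Å (0.23).

The point at 73% of that stretch is not the path's end: its energy stands 14.9 kcal/mol above the minimum at the product end of the path. The step as a whole comes to a reaction energy of -26.4 kcal/mol in electronic energy between the minima at the two ends of the path at B3LYP-D3(BJ)/def2-SVP in the gas phase.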